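`[H][H].[H]/N=[CH:8]\[NH:6][C-:4]=[NH2+:2]`

Put yourself in the forecaster's seat, with nothing but the drawn structures. The forecaster thought at once of a carbene-type carbon, C4, flanked by the nitrogens N2 and N6 and meeting dihydrogen. Here are the structures themselves: the reactants are `[H][H]` and `[H]/N=[CH:8]\[NH:6][C-:4]=[NH2+:2]`, and the products are `N=[CH2:8]` and `[H]/[N:6]=[CH:4]\[NH2:2]`.

What must change between the two sides? You can read it off the drawings. C4-Ha forms and Hb-C8 forms. Hb-Ha breaks and N6-C8 breaks. The reacting atoms C4, Ha, Hb, C8 and N6 make a ring of five atoms at the transition state.

How high did the forecaster expect the barrier to be? The forecaster reasoned that donation from both nitrogens should stabilise the carbene centre, so that it would be poor at splitting dihydrogen. It reasoned that a strong bond between the two hydrogens and a carbon-nitrogen sigma bond would both have to be given up. The forecaster judged C8 to be a weak electrophile that would have to pyramidalise to accept Hb. Plain insertion of dihydrogen at such a carbon was expected to be costly, and the forecaster thought that the added fragmentation and the tight five-membered array should make it costlier.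

What about the geometry? The forecaster pictured the lone pair on C4 attacking one end of dihydrogen, with the other hydrogen expected to go as a hydride-like atom toward C8. Ha was expected to be close to C4 at the transition state, with dihydrogen stretched. The N6-C8 bond should, in the forecaster's view, be elongated only moderately from its reactant length.

And where between the two sides would the transition state stand? The forecaster expected two closed-shell products to be a good deal more stable than carbene plus dihydrogen. The forecaster argued that hydrogen transfer would be partly done while the heavy-atom cleavage would have hardly begun, so it concluded that the transition state would be early.

The RGD1 data set gives the saddle point and the energies: electronic energies at B3LYP-D3/TZVP in the gas phase, each side as the set optimised it, each molecule on its own. Ours, on the set's geometries, are the bond orders (Wiberg, IAO basis) and the IAO charges, at B3LYP-D3(BJ)/def2-SVP. The set assigned the saddle point to this reaction with a trained classifier, and it reports no path followed from it at a DFT level.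

Begin with the bond from the carbene carbon to its new hydrogen. The saddle point geometry has a C4-Ha distance of 1.38 Å at the transition state. The forecast of 1.35 Å for C4-Ha came out 0.03 Å too short, which counts as a hit.

Now look at the carbon-nitrogen bond that is absent in the products. For it the optimised structure shows an N6-C8 distance of 1.53 Å at the transition state. On this length, the forecast of 1.55 Å for N6-C8 came out 0.02 Å too long, which counts as a hit.

Which distances complete the ring? You find an Hb-Ha distance of 1.03 Å and an Hb-C8 distance of 1.59 Å. Between the two new bonds to hydrogen, C4-Ha at the transition state, 1.38 Å, is shorter than Hb-C8, 1.59 Å.

How much bonding is there in each contact? Lengths alone do not tell you, so turn to the bond orders. Among the two new bonds, the bond order of Hb-C8 at the transition state, 0.35, is smaller than that of C4-Ha, 0.47. Among the two bonds that are given up, the bond order of Hb-Ha at the transition state, 0.40, is smaller than that of N6-C8, 0.83. The two carbon-nitrogen bonds at the carbene carbon appear as N2-C4 with a bond order of 1.38 at the transition state and C4-N6 with a bond order of 1.52.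

How far has each bond come as a share of its whole change? For the bonds at Ha: C4-Ha has made 52% of its change in bond order, and Hb-Ha has made 60% of its change in bond order. For the bonds at C8: Hb-C8 has made 38% of its change in bond order, and N6-C8 has made 23% of its change in bond order. Set the hydrogen pair beside the heavy-atom bond and you read that at the transition state, N6-C8 is less advanced than Hb-Ha. Likewise, C4-Ha is further along than N6-C8 at the transition state. Over all of them, the four forming and breaking bonds have made 43% of their change in bond order on average at the transition state. The blind forecast that the transition state would be early does not hold: the transition state is central.

That leaves the energies. Between the two sides the calculation finds a reaction energy that comes to -24.0 kcal/mol. For the way back there is a reverse barrier of 68.1 kcal/mol above the separate products. In the forward direction the saddle point stands at a barrier of 44.0 kcal/mol above the separate reactants. For that height, the blind forecast of 55.0 kcal/mol for the barrier came out 11.0 kcal/mol too high.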